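`[cH:5]1[c:3]2c([nH][c:9]([c:4]2-[c:7]2[c:2](C#[N:1])c(nc(NN)[n:6]2)NN)-[c:10]2[cH:8]cccc2)ccc1`

We begin at C7-C4, the bond that turns on our board. `[cH:5]1[c:3]2c([nH][c:9]([c:4]2-[c:7]2[c:2](C#[N:1])c(nc(NN)[n:6]2)NN)-[c:10]2[cH:8]cccc2)ccc1` C7 belongs to a pyrimidine ring, and C4 belongs to the five-membered ring of an indole. The hydrazino groups sit at the far edge of the pyrimidine, away from the turning bond. The motion is the passage of two joined aromatic rings through one plane. Around C7-C4, C9 bears an aryl ring, C3 belongs to a fused ring, C2 bears a cyano group and N6 is bare. At the top of the barrier C2 faces C3 and N6 faces C9. Behind both energies and geometries stands a neural network potential named OrbMol v2.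

The forecaster looked at the drawing and saw crowding on both sides of the bond. In the flat form, the forecaster reasoned, the cyano carbon pressed against H5, and this contact was the main cost. N6 met the phenyl carbon C10 and the ortho hydrogen on C8, but the forecaster judged that contact softer, as N6 had no hydrogen, the phenyl could turn almost perpendicular, and that ortho hydrogen even felt a mild pull from the nitrogen lone pair. The forecaster also allowed for relief from the five-membered ring, which splayed its outer bonds, and from the cyano group, which could bend away in plane while C7-C4 stretched and the angles opened. Conjugation between the electron-poor pyrimidine and the electron-rich indole offered some further help in the flat form, though not enough to offset the clash. The forecaster therefore treated the molecule as a heavily ortho-substituted biaryl with a widened geometry and called the barrier moderate. The minimum, in that view, was clearly twisted but short of perpendicular, keeping some conjugation and letting the phenyl sit beside the pyrimidine.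

Now we write the calculated numbers beside that forecast. The potential aims to copy ωB97M-V in def2-TZVPD. We take the energy first. Barriers start from the starting minimum, as gas-phase electronic energy. We find a 7.4 kcal/mol barrier. The barrier belongs to one initial conformer. The end lies at 0.0 kcal/mol against the start, which counts as level. We set the forecast against this figure. On the barrier the forecaster gave 14.0 kcal/mol, which is 6.6 kcal/mol too high.

Next we put the angle on the board. The twist about C7-C4 passes from about 45° in the starting form to 1° at the top of the barrier and to about 40° in the final form. For the twist at the start the forecast stood at 53°, about 8° too wide. The torsion angle C2-C7-C4-C9 is 179° at the top of the barrier.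

Then we follow the cyano edge, where the forecast placed its main cost. Where C2 passes C3, N1···H5 closes to 2.24 Å at the top of the barrier. On the other edge we follow the phenyl ring, joined through C10 to C9. Where N6 passes C9, N6···C10 closes to 2.74 Å at the top of the barrier. A turn about C9-C10 comes with the motion. We finish with the frame around the turning bond. In the starting form C7-C4 is 1.46 Å, at the top of the barrier 1.47 Å, in the final form 1.46 Å. The angle C7-C4-C9 passes from 124° in the starting form to 120° at the top of the barrier and to 124° in the final form. One boundary goes on the board last. Only this passage was computed, not the one that brings C2 past C9.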